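What has to happen to the bonds in `[CH:7]#[N+:6][O-:9].COC(=O)[C:3](F)=[CH2:1]>>COC(=O)[C@:3]1(F)[CH:7]=[N:6][O:9][CH2:1]1`, and how far is the barrier of this step corrected?

Two bonds have to be made, C7-C3 and O9-C1, and no bond breaks outright. As drawn, from left to right, this step is a 1,3-dipolar cycloaddition of a nitrile oxide to an alkene. Look at the two molecules in turn. The nitrile oxide `[CH:7]#[N+:6][O-:9]` is a chain of three heavy atoms: C7 carries one hydrogen and is triply bonded to N6, N6 has the formal positive charge, and O9 has the formal negative charge. It has no other substituent, and C7 and O9 are the two ends of the chain. The alkene `[CH2:1]=[C:3](F)C(=O)OC` has a double bond between C1 and C3. C1 is a methylene end with two hydrogens. C3 carries a fluorine and the ester group, a methyl ester joined through its carbonyl carbon. Now pair the ends as drawn. C7, the carbon of the nitrile oxide, bonds to C3, the carbon with the fluorine and the ester group. O9 bonds to C1, the methylene end. In the same step C7-N6 drops to a double bond and C3-C1 drops to a single bond. N6-O9 is drawn as a single bond on both sides, and the two formal charges are gone from the drawing. The ester group and the fluorine take part in none of these drawn changes. At the saddle point the reacting atoms C7, N6, O9, C1 and C3 form a ring of five atoms, and the ester's carbonyl group lies s-cis to the reacting C3-C1 double bond. The product `COC(=O)[C@:3]1(F)[CH:7]=[N:6][O:9][CH2:1]1` is a neutral five-membered ring of C3, C7, N6, O9 and C1, in which C3 now bears four different neighbours and is drawn with one configuration.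

B3LYP-D3(BJ)/def2-SVP, gas phase, for energies, geometries and harmonic frequencies alike; in this class two molecules meet at the saddle point, and both barriers count from the separated molecules. The energy that vibrations keep at absolute zero, the zero-point energy, differs between starting point and saddle point: that difference is added. A correction of +1.1 kcal/mol leads from 12.6 kcal/mol in electronic energy to 13.7 kcal/mol with zero-point energy. Four in five of 1,460 counted reactions of the class show a correction from +0.2 kcal/mol to +1.2 kcal/mol, median +0.8 kcal/mol. For a further reaction of the class: its electronic barrier plus 0.8 kcal/mol, margin 0.6 kcal/mol: enough in at least four of five counted reactions. Here: 12.6 kcal/mol plus 0.8 kcal/mol makes 13.4 kcal/mol, against 13.7 kcal/mol computed: 0.3 kcal/mol apart, inside the margin.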